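`COc1c[cH:1][c:5]([C:2](=[O:3])[NH:7][c:6]2c(C#N)c3c([s:8]2)CCCC3)cc1OC`

Start with what sits on the axis. C2 carries the carbonyl oxygen O3 and C5 of a dimethoxyphenyl ring, whose methoxy groups stand on neighbouring ring carbons. N7 carries H7 and C6 of a thiophene ring, and C6 is bonded to the sulfur S8 on its far side and to a ring carbon bearing a cyano group on the other. The outer edge of that thiophene is fused to a saturated carbon ring. Here is the molecule.

`COc1c[cH:1][c:5]([C:2](=[O:3])[NH:7][c:6]2c(C#N)c3c([s:8]2)CCCC3)cc1OC`

Reading the drawing, the moving part is C2-N7, the link between the carbonyl carbon and the amide nitrogen. No bond forms or breaks: this is a rotation about the carbon-nitrogen bond of an N-aryl amide. H7 and C6 trade places: H7 is on the side of O3 in the starting form, C6 in the final form. Note for myself: every number further down belongs to the same calculated path. The source is the neural network potential OrbMol v2.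

Before any calculation, the forecaster looked at the start and saw the less favoured cis-type amide, with the thienyl ring facing the dimethoxyphenyl ring and both rings pushed out of conjugation. The end looked like the ordinary arrangement, with the thiophene able to lie flat with the amide plane, S8 making an attractive contact with O3, and H7 costing little beside the benzoyl ring, while better dipole alignment in the gas phase added to the case for a downhill step. The barrier, in this thinking, comes from breaking the partial double bond between C2 and N7. The cyano group makes the thiophene electron-poor and pulls the nitrogen lone pair into it, while the electron-rich dimethoxyphenyl ring donates into the carbonyl and competes with nitrogen, and both effects weaken that bond. Starting from the higher-energy form takes away part of the rotation cost, and the relief of crowding helps a little. At the saddle the lone pair on N7 was pictured perpendicular to the carbonyl system, leaving C2-N7 stretched toward a single bond.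

How high is the top of the climb? The zero is the start, the scale gas-phase electronic energy, where nothing else is named. The path runs over a saddle point 10.8 kcal/mol above the start in electronic energy, and the same climb costs 10.8 kcal/mol in free energy of activation (Grimme, 298 K). Only one starting conformer was followed. The guess for the barrier, 13.0 kcal/mol, lay 2.2 kcal/mol too high. How far down does the path end? The end lies 5.8 kcal/mol below the start in electronic energy, and counted in free energy, end minus start is -5.8 kcal/mol. That leaves 16.6 kcal/mol in electronic energy for the reverse step. The guess for end minus start, -5.0 kcal/mol, lay 0.8 kcal/mol too high.

On to the shape of the path, which I read by following the labels around the axis. What do the groups on N7 do during the turn? At the top of the barrier the torsion angle O3-C2-N7-H7 comes to 66°; it is about 5° in the starting form and about -175° in the final form. The torsion O3-C2-N7-C6 is about -160° in the starting form, -64° at the top of the barrier and about 5° in the final form. At the top of the barrier both groups on N7 lean toward O3, one on each face of the carbonyl plane. Next comes the bond the forecast cared about: how far does it stretch? C2-N7 moves from 1.39 Å through 1.47 Å at the top of the barrier to 1.37 Å. The guess for the axis at the saddle point, 1.43 Å, lay 0.04 Å too short. What happens to the carbonyl bond along the way? At the top of the barrier C2-O3 comes to 1.20 Å; it is 1.21 Å in the starting form and 1.22 Å in the final form. And how does the nitrogen look during the turn? At the top of the barrier the total of the bond angles around N7 comes to about 340°; it is 358° in the starting form and 360° in the final form. A second saddle point, with the pyramid at nitrogen inverted, was not sought. Last I look at the rings at either end of the amide, the thiophene on N7 and the dimethoxyphenyl on C2. N7-C6 turns as well on the way. The departure from flat about N7-C6 goes from about 50° in the starting form to about 35° at the top of the barrier and to about 0° in the final form. The twist about C5-C2 (zero when flat) is about 40° in the starting form, about 0° at the top of the barrier and about 15° in the final form. A final line for my notes, on what these numbers stand for. The potential stands in for ωB97M-V/def2-TZVPD.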